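`[O:4]=[CH2:9].CN(O)[C:7](N)([OH:3])[CH2:2]C`

The bonds to be made and broken, C9-C2, O4-H3, C2-C7 and H3-O3, are those of the reaction `[O:4]=[CH2:9].CN(O)[C:7](N)([OH:3])[CH2:2]C>>CN(O)[C:7](N)=[O:3].C[CH2:2][CH2:9][OH:4]`. The class of this step gathers steps that start from two molecules, drawn from a public data set and recomputed at one level, in each of which, as here, a carbon-carbon bond forms, a hydrogen-oxygen bond forms, a carbon-carbon bond breaks, a hydrogen-oxygen bond breaks, a carbon-oxygen single bond becomes a double bond and a carbon-oxygen double bond becomes a single bond. Of a structure only the changing bonds, and which of them have an atom in common, decide on membership; 10 non-hydrogen atoms is the largest member's size. One molecule, `[CH2:9]=[O:4]`, is formaldehyde, whose carbon C9 carries two hydrogens and a double bond to the oxygen O4. The other, `C[CH2:2][C:7](N)([OH:3])N(C)O`, has a saturated carbon, C7, at its centre. C7 carries four groups: an amino group, a hydroxyl group made up of O3 and H3, an ethyl group joined through its methylene carbon C2, and a nitrogen that itself bears a methyl group and a hydroxyl group. Of the two hydroxyl groups in this molecule, the one on C7 is the one that reacts. On the carbon side, C2-C7 breaks and C9-C2 forms, and the ethyl group is then bound to C9. On the hydrogen side, H3-O3 breaks and O4-H3 forms. C7-O3 rises to a double bond, and C9-O4 drops to a single bond. At the saddle point the reacting atoms form a ring of six atoms: C2, C7, O3, H3, O4 and C9. New in the products are the double bond at C7 and the chain through C9: `CN(O)[C:7](N)=[O:3]`, a urea, has C7 bearing O3, the amino group and the substituted nitrogen, and `C[CH2:2][CH2:9][OH:4]`, propanol, has C9 bearing C2, O4 and two hydrogens, with the former H3 now on O4. Both barriers count from the separated molecules, at B3LYP-D3(BJ)/def2-SVP, with geometries and harmonic frequencies of that level, as ideal gases at 298.15 K and 1 atm each; in this class two molecules meet at the saddle point. A free energy of activation holds more than the electronic barrier: the changes in zero-point energy and thermal enthalpy, and the entropy change times minus the temperature. In electronic energy the barrier is 46.8 kcal/mol, in free energy 56.6 kcal/mol: this step's correction comes to +9.8 kcal/mol. Two molecules become one unit at the saddle point, so free motion turns into vibration: the entropy term alone comes to +10.9 kcal/mol. 109 steps of the class are counted: their median correction is +10.8 kcal/mol, and four of five run from +9.4 kcal/mol to +12.7 kcal/mol; this step's correction lies inside that range. Adding 10.8 kcal/mol to the electronic barrier of each of these steps gave the one in free energy to within 1.9 kcal/mol in at least four cases in five: the margin to keep. On this step the rule predicts 57.6 kcal/mol, the calculation finds 56.6 kcal/mol, 1.0 kcal/mol away, inside the margin. On the same geometries the more reliable ωB97M-V/def2-TZVP gives this step an electronic barrier of 60.1 kcal/mol.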